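Looking at `NOC(=O)[CH:1]=[C:2]=O.[CH4:8]>>NOC(=O)[CH2:1][C:2](=O)[CH3:8]`, the forecaster thought at once of a four-centre addition, in which a bond of the small hydrocarbon would lay itself across the carbon-carbon double bond of the cumulene. Let us keep the drawing in view while we retell that. C8-H8 breaks, C8-C2 forms, C1-H8 forms, and C1-C2 drops to a single bond. The ester group sits on C1, and C2 carries the oxygen that ends up as the ketone.

The forecaster reasoned that the bond to be broken would be a strong and nonpolar one. It reasoned that the methyl carbon would have no means of steadying the character developing on it. It also reasoned that the ring of reacting atoms would be tight and forced. The forecaster concluded that the barrier should be very high. As for the look of the saddle point, the forecaster argued that an energy release overall should pull it toward the reactants, but that the height of the barrier and the heavy distortion of the hydrocarbon should push it back. The forecaster judged that the transition state would be central. It expected the breaking bond to be substantially stretched, and it expected the new carbon-carbon bond to be still long.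

Now we turn to the calculation, and we need names before anything else: partner A is `[CH4:8]`, which bears H8 and C8, and partner B is `NOC(=O)[CH:1]=[C:2]=O`, which bears C1 and C2. The reacting atoms form a ring of four atoms at the saddle point, and it has a single imaginary frequency of 1558i cm-1.

We begin with the geometry. For the bond of partner A that has to go, the optimised structures show a C8-H8 distance of 1.10 Å at the reactant end of the path and a C8-H8 distance of 1.42 Å at the transition state. On that stretch, the forecast of 1.40 Å for C8-H8 came out 0.02 Å too short, which counts as a hit. Next we look across the ring to the carbon-carbon contact, where we find a C8-C2 distance of 1.77 Å, to be set beside a C8-C2 distance of 1.51 Å at the product end of the path. The blind forecast of 2.20 Å for C8-C2 at the transition state came out 0.43 Å too long. The remaining side of the ring has a C1-H8 distance of 1.59 Å.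

How much does it cost to bring the two molecules into these shapes? A word on conventions is due here: energies are given in electronic energy at ωB97M-V/def2-TZVP//B3LYP-D3(BJ)/def2-SVP in the gas phase, unless something else is named, and a barrier is counted from the separated molecules. Bending and stretching the hydrocarbon takes 40.0 kcal/mol of electronic energy to distort partner A into its transition-state shape at B3LYP-D3(BJ)/def2-SVP in the gas phase. The cumulene asks for 32.2 kcal/mol of electronic energy to distort partner B into its transition-state shape at B3LYP-D3(BJ)/def2-SVP in the gas phase. Against these stands an electronic interaction energy of -9.7 kcal/mol between the two distorted partners at the transition state at B3LYP-D3(BJ)/def2-SVP in the gas phase.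

That brings us to the height of the saddle point itself. A check with a second functional gives a barrier of 64.6 kcal/mol in electronic energy above the separated molecules at M06-2X/def2-TZVP//B3LYP-D3(BJ)/def2-SVP in the gas phase. Our reference value is a barrier of 65.4 kcal/mol in electronic energy above the separated molecules at ωB97M-V/def2-TZVP//B3LYP-D3(BJ)/def2-SVP in the gas phase. For this quantity, the blind forecast of 66.0 kcal/mol for the barrier in electronic energy above the separated molecules at ωB97M-V/def2-TZVP//B3LYP-D3(BJ)/def2-SVP in the gas phase came out 0.6 kcal/mol too high, which counts as a hit.

What is left on the whiteboard is the place of the saddle point on the path. We count it in bond orders, and here a note is due: the charges are IAO charges and the bond orders are of Wiberg's kind, in the IAO basis, at B3LYP-D3(BJ)/def2-SVP. Bond by bond, C8-H8 has covered 70% of the way to its product bond order at the transition state, and C8-C2 has covered 61% of the way to its product bond order. On the hydrogen's new side, C1-H8 has covered 28% of the way to its product bond order. We also note that on average the three forming and breaking bonds stand at 53% of their change in bond order. Concerning the position, the blind forecast that the transition state would be central holds: the transition state is central.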